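Both reactions use the same cyano compound, `CC(C)N(C)[C:6]#[N:3]`, and both build the same kind of ring on its cyano group. The nitrogen that bears the methyl and isopropyl groups stays on C6 and gains no bond. The hydrogen member is drawn as `[CH:9]#[N+:5][O-:8].CC(C)N(C)[C:6]#[N:3]>>CC(C)N(C)[c:6]1[o:8][n:5][cH:9][n:3]1`. Two new bonds form, C9-N3 and O8-C6, and the five atoms C9, N5, O8, C6 and N3 end up in one ring, `CC(C)N(C)c1ncno1`.

What differs is the other partner. The hydrogen member uses `[CH:9]#[N+:5][O-:8]`, the vinyl member uses `C=C[C:9]#[N+:5][O-:8]`, and the product of the vinyl member is `C=C[c:9]1[n:5][o:8][c:6](N(C)C(C)C)[n:3]1`. The vinyl group stands directly on C9, an atom that gains a bond. O8, the other atom of that partner that gains a bond, lies two bonds away from C9, through N5. Anyone planning this ring with either partner has the same questions. Does a group on C9 touch the barrier? And if it does, does the change show at C9 alone, or at O8 as well?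

What follows is electronic energy at ωB97M-V/def2-TZVP on geometries from B3LYP-D3(BJ)/def2-SVP in the gas phase wherever nothing else is named, with each barrier counted from the separated molecules. In the calculation, going from the hydrogen member to the vinyl member lowers the barrier in electronic energy above the separated molecules at ωB97M-V/def2-TZVP//B3LYP-D3(BJ)/def2-SVP in the gas phase by 3.7 kcal/mol, from 14.8 kcal/mol to 11.1 kcal/mol. Beside that, the barrier in electronic energy above the separated molecules at B3LYP-D3(BJ)/def2-SVP in the gas phase for the hydrogen member, 10.4 kcal/mol, is higher than that for the vinyl member, 6.8 kcal/mol.

Now to the transition state of each member. The bond orders are of Wiberg's kind, in the IAO basis, at B3LYP-D3(BJ)/def2-SVP. The transition state is early in both members, and the two members are about the same in the share of its change in bond order that C9-N3 has made and the share of its change in bond order that O8-C6 has made, all at the transition state.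

The vinyl group stands on C9. The bond to ask about next is C9-N3. The hydrogen member has a C9-N3 distance of 1.99 Å at the transition state of the hydrogen member, and the vinyl member has a C9-N3 distance of 2.02 Å at the transition state of the vinyl member. Then comes O8-C6, the other new bond, at the atom two bonds away from C9. Computed side by side, O8-C6 at the transition state of the vinyl member, 2.42 Å, is shorter than that bond at the transition state of the hydrogen member, 2.52 Å.

Both rings are made at the end of the step, where the reaction energy in electronic energy between the separate, relaxed molecules of the two sides at ωB97M-V/def2-TZVP//B3LYP-D3(BJ)/def2-SVP in the gas phase for the vinyl member, -68.3 kcal/mol, is lower than that for the hydrogen member, -66.9 kcal/mol.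

Which distance at the transition state goes along with the barrier in this pair?

In this pair the lower barrier in electronic energy above the separated molecules at ωB97M-V/def2-TZVP//B3LYP-D3(BJ)/def2-SVP in the gas phase goes with the shorter O8-C6 distance at the transition state.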